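What happens in this step, and how far does its barrier move between two kinds of calculation on the same geometries?

Start with the groups at the reacting atoms, as drawn in `C=[C:4](NN)[CH:8]1[O:7][CH:6]1O>>C=[C:4](NN)[CH:6](O)[CH:8]=[O:7]`. What changes in this step is this: a carbon-carbon bond forms, a carbon-carbon bond breaks, a carbon-oxygen bond breaks and a carbon-oxygen single bond becomes a double bond; the class of this step holds steps that start from one molecule, taken from two public data sets and computed anew, that share one pattern of such changes with it. The sorting looks at the changing bonds and at which of them share an atom, at nothing beyond in the molecule; the members hold up to 10 non-hydrogen atoms.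

The reactant is an epoxide, a three-membered ring of C6, O7 and C8. C6 carries a hydroxyl group and one hydrogen. C8 carries one hydrogen and the alkene carbon C4, and C4 bears a methylene end, joined by its double bond, and a hydrazinyl group, attached through nitrogen. In this step the C8-C4 bond breaks and the C6-C4 bond forms, which shifts C4 from one ring carbon to its neighbour. The C6-O7 bond breaks, the epoxide ring opens, and C8-O7 rises to a double bond. At the saddle point the reacting atoms form a ring of four atoms. The product is an aldehyde, with C8 as its carbonyl carbon, still bearing its hydrogen, and O7 as its carbonyl oxygen. C6 now bears C4, the hydroxyl group, one hydrogen and the aldehyde carbon.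

Barriers from the minimum at the reactant end of the path, in electronic energy, in the gas phase, on geometries optimised at B3LYP-D3(BJ)/def2-SVP. At M06-2X/def2-TZVP this step's barrier is 51.6 kcal/mol, at ωB97M-V/def2-TZVP 48.9 kcal/mol: a move by -2.7 kcal/mol. For that change the class's median is -1.2 kcal/mol over 107 steps computed alike; eight of ten lie between -2.2 kcal/mol and 0.0 kcal/mol; this step lies under the lower end of that span. For a next step computed alike expect the barrier at ωB97M-V/def2-TZVP within 1.2 kcal/mol of its barrier at M06-2X/def2-TZVP plus the class's median: of the steps counted, eight of ten or more bear that out. Left as it stands, this step's 51.6 kcal/mol at M06-2X/def2-TZVP lies 2.7 kcal/mol from its barrier at ωB97M-V/def2-TZVP; with the median added the sum reads 50.4 kcal/mol and misses by 1.5 kcal/mol: outside the allowance. This step is one of the 107 steps counted.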